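A: Start from the drawing, `C1COC(/[CH:4]=[CH:2]/[O:7][CH2:6][CH:8]=[CH2:9])O1`. C4 carries the five-membered dioxolane ring through its acetal carbon. C4 and C2 are the two carbons of a double bond, and C2 is bonded to O7. O7 is bonded to the methylene C6, which leads through C8 to the terminal methylene C9.

B: And the product?

A: `C1COC([C@@H:4]([CH2:9][CH:8]=[CH2:6])[CH:2]=[O:7])O1`. C4-C9 forms. O7-C6 breaks. C2-O7 rises to a double bond and C6-C8 rises to a double bond. C4-C2 drops to a single bond and C8-C9 drops to a single bond. The six reacting atoms form a ring at the transition state, and its shape is a chair.

B: What would someone say who had only these drawings?

A: The forecaster reasoned that a six-atom shift of this kind should pass through one transition state with no intermediate. It reasoned that gaining a carbonyl group should make the step release energy, and that this should pull the transition state toward the reactant side. On the two main bonds, the forecaster thought that the carbon-oxygen bond is the weaker one and should loosen more readily. The forecaster argued that the cleavage should leave a stabilised fragment on the oxygen side while the new carbon-carbon bond would still be long. For the barrier it expected the usual height for an allyl vinyl ether with no activating group, and it thought that the acetal substituent should trim this a little.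

B: Then walk the path from the reactant end. Which conventions apply?

A: For the energies, unless something else is named, an energy here is an electronic energy at B3LYP-D3(BJ)/def2-SVP in the gas phase, and a barrier is counted from the minimum at the reactant end of the path. For the bonds, bond orders are Wiberg bond orders in the IAO basis and charges are IAO charges.

B: Where do C9 and C4 stand near the start of the stretch, and what holds C6 to O7 there?

A: In the calculation, at 3% of the stretch of the path in which the bonds change the electronic energy at B3LYP-D3(BJ)/def2-SVP in the gas phase is 13.9 kcal/mol above the minimum at the reactant end of the path, with C4-C9 at 2.66 Å (bond order 0.05), O7-C6 at 1.48 Å (0.88).

B: How high is the top?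

A: The path crests with a barrier of 26.3 kcal/mol in electronic energy above the minimum at the reactant end of the path at B3LYP-D3(BJ)/def2-SVP in the gas phase. On the same geometries the second method yields a barrier of 31.4 kcal/mol in electronic energy above the minimum at the reactant end of the path at ωB97M-V/def2-TZVP//B3LYP-D3(BJ)/def2-SVP in the gas phase.

B: And the number written down blind?

A: The blind forecast of 27.0 kcal/mol for the barrier in electronic energy above the minimum at the reactant end of the path at B3LYP-D3(BJ)/def2-SVP in the gas phase lies 0.7 kcal/mol over the calculated value and counts as a hit.

B: Where in the stretch is that crest?

A: As to the location, the blind forecast that the transition state would be early does not hold: judged by how far the bond changes have come, the transition state is central.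

B: Now look past the top. What is left between O7 and C6, and what has grown between C4 and C9?

A: On the product side, at 73% of the stretch of the path in which the bonds change the electronic energy at B3LYP-D3(BJ)/def2-SVP in the gas phase is 14.4 kcal/mol above the minimum at the reactant end of the path, with C4-C9 at 1.97 Å (bond order 0.71), O7-C6 at 2.24 Å (0.11).

B: Is there any stop on the way?

A: Regarding the profile, the blind forecast that the path would run in one stage holds: the path has a single stage.

B: That leaves the sequence of the two bonds.

A: The forecast that O7-C6 would change before C4-C9 along the path has the numbers leaning in its favour: the bond orders put O7-C6 ahead, though the lead is not wide enough on every measure for a firm call.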